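`N#C/[CH:1]=[CH:5]/[CH:7]=[CH2:3].c1coc([C:2](c2ccco2)=[S:8])c1`

Take C3-C2 and C1-S8, the two bonds that have to be made in this reaction: `N#C/[CH:1]=[CH:5]/[CH:7]=[CH2:3].c1coc([C:2](c2ccco2)=[S:8])c1>>N#C[C@@H:1]1[CH:5]=[CH:7][CH2:3][C:2](c2ccco2)(c2ccco2)[S:8]1`. The step drawn here, read from left to right, is a hetero-Diels-Alder reaction of a diene with a thiocarbonyl compound.

What are you looking at on the left? One molecule, `[CH2:3]=[CH:7]/[CH:5]=[CH:1]/C#N`, is the diene: an open chain of four carbons running C1, C5, C7, C3, with double bonds at C5-C1 and C3-C7. A cyano group and one hydrogen sit on C1, and C3 is a methylene end. The other molecule, `[S:8]=[C:2](c1ccco1)c1ccco1`, is the thiocarbonyl compound. Its C2 has a double bond to the sulfur S8 and carries two furan rings, each joined through the ring carbon next to its oxygen.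

And on the right? There is one molecule, `N#C[C@@H]1C=CCC(c2ccco2)(c2ccco2)S1`, and here it is with its labels: `N#C[C@@H:1]1[CH:5]=[CH:7][CH2:3][C:2](c2ccco2)(c2ccco2)[S:8]1`. Its ring has six members: S8, C1, C5, C7, C3 and C2.

Which bonds are gone? None is lost outright; what you see instead is a change of bond order. C2-S8 drops to a single bond. C5-C1 drops to a single bond, and so does C3-C7. C7-C5 rises to a double bond, the one double bond in the new ring.

What do the reacting atoms carry now? C1 holds the cyano group, one hydrogen, C5 and S8, and the drawing gives it a defined configuration. C2 holds both furan rings, S8 and C3, with no hydrogen. C3 is a methylene group between C7 and C2. S8 is a ring sulfur bonded to C1 and C2.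

The comparison is of electronic energies in the gas phase; by reaction energy is meant the difference between the separate, relaxed molecules of the two sides; the geometries come from B3LYP-D3(BJ)/def2-SVP and stay the same at both levels. This step's reaction energy is -22.2 kcal/mol at B3LYP-D3(BJ)/def2-SVP and -16.2 kcal/mol at B3LYP-D3(BJ)/def2-TZVP: a shift of +6.0 kcal/mol. Over 160 counted steps of this class, the median shift is +5.4 kcal/mol and eight of ten fall between +4.4 kcal/mol and +6.3 kcal/mol; this step is among those counted and lies inside that span. For a further step in this class, the reaction energy at B3LYP-D3(BJ)/def2-TZVP is estimated as the one at B3LYP-D3(BJ)/def2-SVP plus 5.4 kcal/mol, give or take 1.0 kcal/mol (how far that span reaches from its median); the margin is on the shift between the two levels alone, not on how accurate either level is. Worked on this step, -22.2 kcal/mol plus 5.4 kcal/mol makes -16.8 kcal/mol; the value computed at B3LYP-D3(BJ)/def2-TZVP is -16.2 kcal/mol; the difference, 0.6 kcal/mol, is inside the margin; the rule aside, 6.0 kcal/mol separates the value at B3LYP-D3(BJ)/def2-SVP from the value at B3LYP-D3(BJ)/def2-TZVP. B3LYP-D3(BJ)/def2-TZVP puts this step's reaction energy too high: on the same geometries ωB97M-V/def2-TZVP gives -30.3 kcal/mol.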